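Which bonds does this step have to make and break: `[N-:2]=[N+:3]=[O:6].Fc1cc(F)cc(C[C:7]#[CH:1])c1>>Fc1cc(F)cc(C[c:7]2[o:6][n:3][n:2][cH:1]2)c1`?

The step drawn here, read from left to right, is a 1,3-dipolar cycloaddition of nitrous oxide to an alkyne.

The two bonds to make are O6-C7 and N2-C1, and no bond has to break outright. O6-C7 joins the oxygen end of nitrous oxide to the alkyne carbon that bears the substituent, and N2-C1 joins its nitrogen end to the alkyne carbon that bears hydrogen. O6-N3 and N3-N2 are drawn double in nitrous oxide and C7-C1 is drawn triple in the alkyne; in the product these are ring bonds. Nitrous oxide is a chain of three atoms with N3 in the middle. As drawn, N2 bears the formal negative charge, N3 the formal positive charge, and O6 no formal charge. The alkyne is terminal. Its C7 carries a methylene group, and that methylene links it to a benzene ring with a fluorine atom on each of the two positions meta to the methylene. The product is an oxadiazole, a five-membered ring of two carbons, two nitrogens and one oxygen.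

Nothing was optimised in a solvent model: the gas-phase geometries are kept, and the energy in such a model is computed on them as they are; one level serves throughout, B3LYP-D3(BJ)/def2-SVP, and the energies are electronic; a barrier is counted from the separated molecules.

For this step a barrier of 23.9 kcal/mol in a conductor-like polarizable continuum model of acetonitrile stands beside one of 22.7 kcal/mol in the SMD (solvation model based on density) continuum model of acetonitrile, and the shift is -1.2 kcal/mol.

Looking at all 99 counted steps of this class, a median shift of -1.1 kcal/mol is found, and a span of -1.2 kcal/mol to -0.7 kcal/mol for eight of ten; this step belongs to those counted and lies at the lower edge of that span.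

With a further step of the class in view, the barrier in the conductor-like model of acetonitrile less 1.1 kcal/mol serves as the estimate of the one in the SMD model of acetonitrile, in most cases within 0.4 kcal/mol, the farthest that the span runs from its median; that margin is on the change of model alone.

With this step's own numbers the rule reads 23.9 kcal/mol less 1.1 kcal/mol, or 22.8 kcal/mol; computed in the SMD model of acetonitrile, the barrier is 22.7 kcal/mol, a distance of 0.1 kcal/mol, inside the margin; the barrier in the conductor-like model of acetonitrile, left as it is, lies 1.2 kcal/mol from the value computed in the SMD model of acetonitrile.

How often such an estimate holds was counted on some computed cases of the class; for further cases it may hold less often.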